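Which bonds change in `c1c(O)cc(cc1)-c1nnn(c1)-c1c(C)[c:8]c(OC[CH:1]=[CH2:2])cc1>>[c:8]12c(OC[CH:1][CH2:2]1)ccc(-n1cc(nn1)-c1cccc(O)c1)c2C`, how far have they changed at the saddle point, and how large is the barrier?

C8 is the radical carbon of the aromatic ring. It stands between the ring carbon that bears the methyl group and the ring carbon that bears the allyl ether oxygen. In the allyl group, the oxygen is joined to a methylene carbon, C1 is the inner alkene carbon, and C2 is the terminal one. C2-C8 is the new bond, and C2-C1 falls to a single bond. The product carries its radical on C1. The step is an attack of an aryl radical on an allyl group that closes a six-membered ring.

The forecaster reasoned that the aryl radical would be very reactive and that addition at the terminal carbon would be easy. The short tether of oxygen and one methylene should have to bend for C2 to reach C8, at some cost in energy. The forecaster thought that freezing the rotors of the allyl chain would add a further entropy cost to the free energy. The forecaster judged that strong exothermicity would make the transition state early, with a long forming bond. It thought that the ring constraint would tighten that transition state somewhat.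

Both energies and geometries were computed with the neural network potential OrbMol v2. The scale is gas-phase free energy (low modes treated after Grimme, at 298 K and 1 atm), from the reactant-side minimum.

How long are the two bonds at the transition state? The computed structure shows C2-C8 at 2.32 Å in the transition structure, alongside a C2-C1 distance of 1.35 Å in the transition state. The reactant has C2-C1 at 1.32 Å at the reactant end of the path. The blind guess of 2.28 Å for C2-C8 in the transition state came out 0.04 Å too short.

How high is the barrier? The calculation yields a barrier of 6.3 kcal/mol. The blind forecast of 9.5 kcal/mol for the barrier ended up 3.2 kcal/mol too high. The path was traced from one starting conformer.

What does the product look like? Its structure has a C2-C8 distance of 1.51 Å at the path's product end, alongside a C2-C1 distance of 1.48 Å at the path's product end. For the whole step, the computed figure is a reaction energy of -36.6 kcal/mol, between the path's two minima. The potential imitates ωB97M-V with def2-TZVPD.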